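Here is today's case: `CO[C@@H:5]1[CH:3]=[C:7](Oc2ccccc2)[C:8]1=O>>CO/[CH:5]=[CH:3]\[C:7](Oc1ccccc1)=[C:8]=O`. Look at the left side and walk round the ring, which has four carbons. C8 is the ketone carbon, with its oxygen outside the ring. C7, its neighbour, carries the phenoxy group and is joined by the ring's double bond to C3, which carries one hydrogen. C5 is the one saturated ring carbon: it carries the methoxy group and one hydrogen, and it is a stereocentre as drawn. So two oxygen groups stand on the reacting carbons, the methoxy group on C5 and the phenoxy group on C7.

Which bond goes? Compare the right side. C5 and C8 have no bond there: C8-C5 breaks, and the ring is open. What becomes of the two ends? C8 keeps its oxygen and its link to C7, and C8-C7 rises to a double bond. That gives the ketene end of the chain, with the phenoxy group still on C7. At the other end, C3-C5 rises to a double bond, and C5 is now an alkene carbon bearing the methoxy group. Between them, C7-C3 drops to a single bond.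

Does any atom leave? None does: every atom on the left reappears on the right, so the step is an isomerisation. Count the changes: one bond breaks, none forms, and three change their order. The phenyl ring and the methyl group stay as they are. As drawn, the methoxy group and C7 stand on the same side of the new C3-C5 double bond. Follow the open chain from the methoxy oxygen and you pass C5, C3, C7 and C8, and you end on the ketene oxygen.

How high is the pass between these two structures?

Each number in a solvent rests on single points at the gas-phase geometries, in electronic energy at B3LYP-D3(BJ)/def2-SVP, and is set against the gas phase; the barrier is counted from the minimum at the reactant end of the path; up to 0.5 kcal/mol counts as about the same.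

The calculation gives this ring opening a barrier of 34.1 kcal/mol in the gas phase.

The conductor-like model raises the barrier by 2.4 kcal/mol in acetonitrile and raises it by 1.3 kcal/mol in toluene.

SMD raises the barrier by 2.9 kcal/mol in acetonitrile and raises it by 1.8 kcal/mol in toluene.

For each solvent the two continuum models, the conductor-like one and SMD, give barriers within 0.5 kcal/mol of each other.

The charges are IAO charges.

The labelled atoms are C3, C5, C7 and C8, the carbons of the ring as drawn in the reactant; at them C8-C5 breaks, C8-C7 rises to a double bond, C3-C5 rises to a double bond and C7-C3 drops to a single bond.

Signs aside, the labelled atoms bear 0.15 e less charge at the transition state than at the reactant end of the path.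

Of every 100 steps computed alike whose labelled atoms bear over 0.10 e less charge, signs aside, at the transition state, acetonitrile in the conductor-like model lowers the barrier in 31, leaves it about the same in 35 and raises it in 34: this step is one of the 34 with the higher barrier; in SMD acetonitrile raises this step's barrier.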